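`CC1([S@H+:4][SiH2-:6])CC1`

Start at the sulfur: S4 sits on a carbon of a three-membered ring, and that ring carbon also carries a methyl group, while the other two ring members are methylene groups. The step as drawn is `CC1([S@H+:4][SiH2-:6])CC1>>CC1([S:4][SiH3:6])CC1`. As drawn, from left to right, this step is a shift of a hydrogen from sulfur to silicon in the Lewis adduct of a silylene with a single thiol molecule, the second half of the insertion into the S-H bond, computed in the gas phase. On the left stands one overall neutral molecule with two opposite formal charges on neighbouring atoms. S4 has the plus charge and three bonds: to the ring carbon, to H4 and to Si6. Si6 has the minus charge and, besides S4, two hydrogens of its own. On the right stands a neutral molecule with no formal charges: S4 has two bonds, to the ring carbon and to Si6, and Si6 has three hydrogens, one of them the former H4. The Si6-H4 bond is new on the product side, and the S4-H4 bond is gone. The two levels differ in how the energy is computed, not in the structures: the geometries are those of B3LYP-D3(BJ)/def2-SVP; reaction energies are differences between the reactant and the product, each at its lowest located minimum; the comparison is of electronic energies in the gas phase. From B3LYP-D3(BJ)/def2-SVP to ωB97M-V/def2-TZVP this step's reaction energy goes from -43.4 kcal/mol to -44.8 kcal/mol, a shift of -1.4 kcal/mol. Over 141 counted steps of this class, the median shift is -1.7 kcal/mol and eight of ten fall between -2.5 kcal/mol and -0.9 kcal/mol; this step is among those counted and lies inside that span. With a further step of this class in hand, the estimate of the reaction energy at ωB97M-V/def2-TZVP is the value at B3LYP-D3(BJ)/def2-SVP less 1.7 kcal/mol, allowing 0.8 kcal/mol, that span's farthest reach from its median; what the margin covers is the shift's spread among the counted steps, not the error of either level. This step by the rule: -43.4 kcal/mol less 1.7 kcal/mol comes to -45.1 kcal/mol; at ωB97M-V/def2-TZVP the calculation gives -44.8 kcal/mol; the difference, 0.3 kcal/mol, is inside the margin; if the 1.7 kcal/mol is left out, the gap comes to 1.4 kcal/mol.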